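What happens to the bonds of this bridged ketone when it loses its bridge, and how high is its barrier?

Start with the groups that the drawing puts on and next to the reacting atoms: `CCOC(=O)[C:2]1=[C:6](OC)[C@@H:1]2CC[C@H:8]1[C:3]2=[O:5]>>CCOC(=O)[C:2]1=[CH:8]CC[CH:1]=[C:6]1OC.[C-:3]#[O+:5]`. The step drawn here, read from left to right, is a cheletropic loss of carbon monoxide from a cyclic ketone to a diene.

The ketone carbon C3 carries O5 as its double-bonded oxygen and has two carbon neighbours, C1 and C8. Each of these two carries one hydrogen and one methylene group, and the two methylene groups are bonded to each other. The neighbours differ in their third ring partner: C1 is bonded to C6, which bears a methoxy group, and C8 is bonded to C2, which bears an ethyl ester group through its carbonyl carbon. C2 and C6 share a double bond. C1, C6, C2, C8 and the two methylene carbons make a six-membered ring, and C3 bridges it across C1 and C8, both of which are drawn as stereocentres.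

In the step, C1-C3 breaks and C8-C3 breaks. C3 and O5 make up carbon monoxide, `[C-:3]#[O+:5]`, drawn with a triple bond between them and with formal charges, minus on C3 and plus on O5. The ring that remains is the diene `CCOC(=O)[C:2]1=[CH:8]CC[CH:1]=[C:6]1OC`: C1-C6 rises to a double bond, C2-C8 rises to a double bond, and C6-C2 drops to a single bond. Neither C1 nor C8 is a stereocentre in it.

As its zero a barrier has the reactant at its lowest located minimum; nothing was optimised in a solvent model: the gas-phase geometries are kept, and the energy in such a model is computed on them as they are; all barriers rest on electronic energies from B3LYP-D3(BJ)/def2-SVP. From a conductor-like polarizable continuum model of acetonitrile to the SMD (solvation model based on density) continuum model of acetonitrile this step's barrier goes from 37.6 kcal/mol to 39.1 kcal/mol, and the shift is +1.5 kcal/mol. Across the 453 steps counted in this class, the median shift of the barrier is +1.3 kcal/mol; eight of ten lie between +1.0 kcal/mol and +2.1 kcal/mol; this step is one of the counted; it lies within that span. Should a further step of the class come up, to get the barrier in the SMD model of acetonitrile, add 1.3 kcal/mol to the one in the conductor-like model of acetonitrile, plus or minus 0.8 kcal/mol, the span's greatest distance from the median; the margin is on the shift alone, not on how true either model is; the margin of this class is larger than half of its median shift (0.8 kcal/mol against 1.3 kcal/mol): in eight of ten counted steps the barrier shifts the same way, by +1.0 kcal/mol at one end and +2.1 kcal/mol at the other. On the present step 37.6 kcal/mol plus 1.3 kcal/mol comes out at 38.9 kcal/mol, and the calculation in the SMD model of acetonitrile has 39.1 kcal/mol, so that 0.2 kcal/mol lies between the two, inside the margin; had nothing been added, 1.5 kcal/mol would lie between the two.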